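`CC(C)/[CH:4]=[S+:6]/[O-:8].C1CC([CH:2]=[CH2:3])C1>>CC(C)[C@@H:4]1[S:6][O:8][C@H:2](C2CCC2)[CH2:3]1`

`CC(C)/[CH:4]=[S+:6]/[O-:8].Fc1cccc([CH:2]=[CH2:3])c1>>CC(C)[C@@H:4]1[S:6][O:8][C@H:2](c2cccc(F)c2)[CH2:3]1`

Taken from left to right as drawn, the one reaction is a 1,3-dipolar cycloaddition of a sulfine (a thiocarbonyl oxide) to an alkene and so is the other.

The single change between the two structures is the group on C2: a cyclobutyl ring in the cyclobutyl member, a 3-fluorophenyl ring in the 3-fluorophenyl member. On the left-hand side of each reaction stand two separate molecules. One is the sulfine, in which C4 carries an isopropyl group and a hydrogen and is double-bonded to S6, with a positive charge on S6 and a negative charge on O8. The other is a monosubstituted alkene, with C3 as its methylene end and C2 as the carbon that bears the group. On the right-hand side stands one molecule, a saturated five-membered ring that runs C4, S6, O8, C2, C3 and back to C4, and the two formal charges are gone. For both members the right-hand side has two bonds that the left-hand side lacks: the new bond C4-C3 and the new bond O8-C2. The double bond C4-S6 drops to a single bond, and the double bond C3-C2 drops to a single bond. The changed group sits directly on C2, one of the atoms whose bonds change, on both sides: on an alkene carbon on the left, on the ring carbon joined to O8 on the right. In the 3-fluorophenyl member the fluorine lies further off, on a ring carbon two atoms along from the carbon attached to C2.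

Two reaction energies within 1.0 kcal/mol of each other are too close to call; otherwise the more negative one is named as the lower; the four reaction energies are electronic energies, computed for the gas phase; either member's reaction energy is a difference between the separate, relaxed molecules of the two sides: right-hand side less left-hand side; structures are not part of the comparison: reactants and products are those optimised at B3LYP-D3(BJ)/def2-SVP for both levels.

At B3LYP/def2-SVP, -39.7 kcal/mol is computed as the reaction energy of the cyclobutyl member, -35.6 kcal/mol as that of the 3-fluorophenyl member, so that the cyclobutyl member lies 4.1 kcal/mol lower.

Taken at B3LYP-D3(BJ)/def2-SVP, the reaction energy is -47.9 kcal/mol in the cyclobutyl member's case and -43.3 kcal/mol in the 3-fluorophenyl member's: the cyclobutyl member is lower in reaction energy by 4.6 kcal/mol.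

The 3-fluorophenyl member's reaction energy less the cyclobutyl member's equals the energy of an exchange on paper, in which the 3-fluorophenyl member's reaction runs forwards and the cyclobutyl member's backwards.

Between B3LYP/def2-SVP and B3LYP-D3(BJ)/def2-SVP the shifts in reaction energy are -8.2 kcal/mol for the cyclobutyl member, -7.7 kcal/mol for the 3-fluorophenyl member; the difference was +4.1 kcal/mol and becomes +4.6 kcal/mol: a change of 0.5 kcal/mol.

In this class, where 480 pairs of 376 reactions are counted, 0.5 kcal/mol is the median size of a difference's change, 9.4 kcal/mol that of a reaction energy's shift; in eight pairs out of ten the change is 1.2 kcal/mol or less; for the 372 pairs that can be ranked at B3LYP/def2-SVP, the ranking at B3LYP-D3(BJ)/def2-SVP is the same in 347, reversed in none and too close to call in 25; this pair was itself counted.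

Given a further pair from this class, carry the difference at B3LYP/def2-SVP over unchanged; eight times out of ten the difference at B3LYP-D3(BJ)/def2-SVP lies within 1.2 kcal/mol of that; of the 372 ranked pairs the ranking survives in 347; the 0.5 kcal/mol of a difference compares with 9.4 kcal/mol for a reaction energy on its own: at least double; whether either level is right in itself, these counts do not say.

This pair's own difference changes by 0.5 kcal/mol between the two settings, within the rule's 1.2 kcal/mol; and the cyclobutyl member keeps the lower reaction energy from B3LYP/def2-SVP to B3LYP-D3(BJ)/def2-SVP.

How often such an estimate holds was counted on some computed cases of the class; for further cases it may hold less often.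

The def2-SVP basis is too small for the bonds of oxidised sulfur. The reaction energies are better taken from ωB97M-V/def2-TZVP, which on the same geometries gives -39.0 kcal/mol for the cyclobutyl member and -36.0 kcal/mol for the 3-fluorophenyl member.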